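At the reactant end of the path two separate molecules stand, and every bond is still as drawn in them. The step under discussion is `C/[N+:8]([O-:5])=[CH:2]/c1cccs1.CS[C:4]#[CH:9]>>CS[C:4]1=[CH:9][O:5][N:8](C)[C@@H:2]1c1cccs1`. The step drawn here, read from left to right, is a 1,3-dipolar cycloaddition of a nitrone to an alkyne.

In the nitrone, N8 carries a methyl group and a formal positive charge, O5 is bonded to N8 and carries a formal negative charge, and N8 is doubly bonded to C2. That carbon bears one hydrogen and a thiophene ring, attached through the ring carbon next to sulfur. In the alkyne, C4 and C9 are joined by a triple bond; C4 carries a methylthio group through its sulfur, and C9 is the terminal carbon with its hydrogen.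

The drawing calls for two new bonds: C2-C4 forms and O5-C9 forms. Read round the drawn product, the atoms C2, C4, C9, O5 and N8 make a five-membered ring, with the thiophene ring on C2, the methylthio group on C4 and the methyl group on N8. The formal charges on N8 and O5 are gone from that drawing. C2-N8 drops to a single bond, and C4-C9, triple in the alkyne, is a double bond in the ring. Two matters are open, the place of the transition state on the path and the height of the barrier, and each is taken up where the path reaches it.

For the energies that come, unless the sentence names something else, read every energy as electronic energy at B3LYP-D3(BJ)/def2-SVP in the gas phase and every barrier as measured from the complex of the two partners. For the bonds, the bond orders are of Wiberg's kind, in the IAO basis and the charges are IAO charges.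

Where does the transition state lie? The transition state comes at 43% of the stretch of the path in which the bonds change. In the calculation, judged by how far the bond changes have come at the transition state, 34% on average (under 40% early, over 60% late), the transition state is early; the per cent of the stretch says where it lies on the way, which is another measure.

Attention now goes to the atom pairs C2 and C4, and O5 and C9, where the new ring closes. At 43% of the stretch of the path in which the bonds change, the electronic energy at B3LYP-D3(BJ)/def2-SVP in the gas phase is 17.3 kcal/mol above the complex of the two partners, with C2-C4 at 2.27 Å (bond order 0.30), O5-C9 at 1.96 Å (0.40).

How high is the barrier of this step? The computed path has a 17.3 kcal/mol barrier above the complex of the two partners, in electronic energy at B3LYP-D3(BJ)/def2-SVP in the gas phase. Beside it stands a 19.5 kcal/mol barrier above the complex of the two partners, in electronic energy at ωB97M-V/def2-TZVP//B3LYP-D3(BJ)/def2-SVP in the gas phase. The path has a single stage.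

How do C2-C4 and O5-C9 stand near the close of the stretch? At 98% of the stretch of the path in which the bonds change, the electronic energy at B3LYP-D3(BJ)/def2-SVP in the gas phase is 21.5 kcal/mol below the complex of the two partners, with C2-C4 at 1.60 Å (bond order 0.92), O5-C9 at 1.42 Å (0.99). From the point at 98% of that stretch the energy has 12.1 kcal/mol yet to fall to the minimum at the product end of the path. The calculation gives a -33.6 kcal/mol reaction energy between the minima at the two ends of the path, in electronic energy at B3LYP-D3(BJ)/def2-SVP in the gas phase.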